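What could the forecaster see, and what was hidden from it? It saw the reactant `C[CH:1]([OH:9])[C:3](C)=[C:4]=N`, the product `[H]/N=[C:4]([OH:9])\[C:3](C)=[CH:1]\C`, the list of changing bonds and the method. It saw no number from the calculation.

What do the drawn structures say? In the reactant the hydroxyl oxygen O9 is bonded to C1, a carbon that also bears a methyl group and a hydrogen. C1 is bonded to C3, which bears a methyl group and is double-bonded to C4, and C4 is double-bonded to nitrogen. In the product O9 is bonded to C4. Between the two pictures C1-O9 breaks and C4-O9 forms. C3-C1 rises to a double bond, and C4-C3 drops to a single bond. The atoms C1, C3, C4 and O9 make up a ring of four at the saddle point.

How did the forecaster reason toward a barrier? The forecaster pictured O9 bridging C1 and C4 in a tight ring of four with poor overlap, and it expected this to cost a great deal of energy. It reasoned that the methyl group on C1 would support positive character developing there. It thought that the methyl group on C3 would support the new double bond, and that the nitrogen on C4 would make that carbon receptive to the oxygen lone pair. These effects, the forecaster argued, should take something off the barrier.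

What did it expect of the geometry? The forecaster pictured an oxygen partly detached from C1 and only weakly engaged with C4, so both distances should be long. It expected the breaking bond to be stretched slightly beyond the length of the forming one. The forecaster judged that a strong energetic pull toward the product and the constraint of the small ring would offset each other, so the transition state should be central.

What does the saddle point look like? The calculation gives C1-O9 at 1.76 Å and C4-O9 at 1.60 Å at the transition state. For what comes next, charges are IAO charges and bond orders are Wiberg bond orders in the IAO basis, at B3LYP-D3(BJ)/def2-SVP on the data set's geometries. The calculation gives a C1-O9 bond order of 0.58 at the transition state and a C4-O9 bond order of 0.66. On how far each has changed: C1-O9 stands at 39% of its change in bond order, and C4-O9 stands at 62% of its change in bond order. For the pair, on average the two forming and breaking bonds stand at 51% of their change in bond order. In the carbon chain the calculation gives a C3-C1 bond order of 1.16 and a C4-C3 bond order of 1.37.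

Where does the charge sit? The calculation finds C1 with a charge of 0.13 e, C4 with a charge of 0.30 e and O9 with a charge of -0.41 e.

How high is the barrier? For the energies, the level is B3LYP-D3/TZVP in the gas phase and the energies are given in electronic energy, unless something else is named; a barrier is counted from the reactant as the data set optimised it on its own. Bond orders and charges are ours, at B3LYP-D3(BJ)/def2-SVP on the geometries of the RGD1 data set; the energies are that set's own, at B3LYP-D3/TZVP; the set assigned the saddle point to this reaction with a trained classifier, and it reports no path followed from it at a DFT level. The data set lists this step in the opposite direction: the side told here as the reactant is the one that it lists as the product, and the barrier told here is counted from the data set's own energies of the saddle point and of that side. The calculation gives a 50.4 kcal/mol barrier in electronic energy at B3LYP-D3/TZVP in the gas phase (above the reactant as the data set optimised it on its own). Between the two sides it gives a reaction energy of -23.0 kcal/mol in electronic energy at B3LYP-D3/TZVP in the gas phase (between the molecules of the two sides, each as the data set optimised it on its own). For the way back it gives a 73.3 kcal/mol reverse barrier in electronic energy at B3LYP-D3/TZVP in the gas phase (above the product as the data set optimised it on its own).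

What became of each item? On the barrier: the blind forecast of 46.0 kcal/mol for the barrier in electronic energy at B3LYP-D3/TZVP in the gas phase (above the reactant as the data set optimised it on its own) came out 4.4 kcal/mol too low. On the breaking bond: the blind forecast of 2.05 Å for C1-O9 at the transition state came out 0.29 Å too long. On the forming bond: the forecast of 2.00 Å for C4-O9 came out 0.40 Å too long. On the position of the saddle point: the blind forecast that the transition state would be central holds: this is a central transition state.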